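A: What the forecaster looked at first was this: `O=[S:5]1(=O)[CH2:2][C:6](Cl)=[C:1](C2CCC2)[CH2:4]1>>O=[S:5]=O.Cl[C:6](=[CH2:2])[C:1](C1CCC1)=[CH2:4]`.

B: The step drawn here, read from left to right, is a cheletropic loss of sulfur dioxide from a 3-sulfolene to a diene.

A: The forecaster reasoned that S5 would leave with both its oxygens as a single fragment. The forecaster pictured both carbon-sulfur bonds breaking in one concerted event.

B: Read the structures for me before we go on. What is joined to what?

A: The ring has five members: S5, C2, C6, C1 and C4. S5 is bonded to C2 and to C4, and the ring's double bond joins C6 and C1. The chlorine stands on C6, and the cyclobutyl group stands on C1. So C2 is the neighbour of the chlorine-bearing carbon, and C4 is the neighbour of the carbon with the cyclobutyl group. The cyclobutyl ring has four members, and none of its bonds changes. On the product side, C2-S5 and C4-S5 are gone, C2-C6 and C1-C4 rise to double bonds, and C6-C1 drops to a single bond.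

B: What did the forecaster make of the two groups on the double bond?

A: The forecaster judged that the chlorine would weaken C2-S5 more than the cyclobutyl group would affect the C4 side. The forecaster concluded that C2-S5 would be the longer of the two breaking bonds at the transition state.

B: And the height of the climb? What went into that estimate?

A: The forecaster reasoned that the chlorine and the cyclobutyl group would eclipse each other on adjacent doubly bonded carbons. Opening the ring would let the diene twist about its central bond, which should lower the barrier. The forecaster assumed that the gain in entropy would be expressed only in part at the transition state.

B: Where on the path did it place the saddle point?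

A: The forecaster expected stretched carbon-sulfur bonds and partly formed diene character at that point. The forecaster concluded that the transition state would be central, neither early nor late.

B: Then over to the calculation. How high is the barrier?

A: The level is ωB97M-V/def2-TZVP//B3LYP-D3(BJ)/def2-SVP in the gas phase and the energies are given in free energy (harmonic, 1 atm), unless something else is named; a barrier is counted from the minimum at the reactant end of the path. The calculation arrives at a barrier in free energy (harmonic, 1 atm) above the minimum at the reactant end of the path at ωB97M-V/def2-TZVP//B3LYP-D3(BJ)/def2-SVP in the gas phase that comes to 33.1 kcal/mol. The blind forecast of 32.0 kcal/mol for the barrier in free energy (harmonic, 1 atm) above the minimum at the reactant end of the path at ωB97M-V/def2-TZVP//B3LYP-D3(BJ)/def2-SVP in the gas phase was 1.1 kcal/mol too low, which counts as a hit.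

B: And the step as a whole, from one end of the path to the other?

A: For the whole step the computed value is a reaction energy in free energy (harmonic, 1 atm) between the minima at the two ends of the path at ωB97M-V/def2-TZVP//B3LYP-D3(BJ)/def2-SVP in the gas phase that comes to 7.7 kcal/mol.

B: Now the two bonds that break. What is their starting point?

A: The optimised structure has a C2-S5 distance of 1.84 Å at the reactant end of the path and a C4-S5 distance of 1.83 Å.

B: Take C2-S5 at the transition state.

A: There the calculation shows a C2-S5 distance of 2.41 Å at the transition state. The forecast of 2.40 Å for C2-S5 was 0.01 Å too short, which counts as a hit.

B: And its partner on the other side of S5, the bond to C4?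

A: The same structure has a C4-S5 distance of 2.20 Å. The forecast of 2.33 Å for C4-S5 was 0.13 Å too long, which counts as a hit.

B: Lengths are one view of the saddle point. What do the atoms at the breaking bonds carry?

A: The charges are IAO charges and the bond orders are of Wiberg's kind, in the IAO basis, at B3LYP-D3(BJ)/def2-SVP. On the sulfur side the calculation places S5 with a charge of 1.93 e at the reactant end of the path next to S5 with a charge of 1.52 e at the transition state. One methylene carbon comes as C2 with a charge of -0.45 e at the reactant end of the path beside C2 with a charge of -0.32 e at the transition state. The other comes as C4 with a charge of -0.44 e at the reactant end of the path beside C4 with a charge of -0.34 e at the transition state.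

B: How does the path run, and what are the bond orders at the saddle point?

A: Along the path the bonds change in one stage. For the two bonds to sulfur the calculation has a C2-S5 bond order of 0.30 at the transition state and a C4-S5 bond order of 0.41. In the carbon chain of the coming diene there are a C2-C6 bond order of 1.41, a C1-C4 bond order of 1.32 and a C6-C1 bond order of 1.40.

B: How far have the two breaking bonds come on their way?

A: C2-S5 has covered 60% of the way to its product bond order, and C4-S5 has covered 49% of the way to its product bond order. The two breaking bonds have made 54% of their change in bond order on average.

B: Where, then, does the transition state sit on the path?

A: The blind forecast that the transition state would be central holds: the saddle point is central.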